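The bonds to be made and broken carry the atom labels of the reaction `CCC[C:4]1=[CH:7][CH2:1][CH2:8][CH:6]=[C:2]1C.[CH:3]#[CH:10]>>CCC[c:4]1[cH:7][cH:1][cH:8][cH:6][c:2]1C.[CH2:3]=[CH2:10]`. As drawn, from left to right, this step is a transfer of two hydrogens from a cyclohexadiene to an alkyne, drawn as one step. Two bonds form, H1-C3 and H8-C10, and two break, H1-C1 and C8-H8. The cyclohexadiene `CCC[C:4]1=[CH:7][CH2:1][CH2:8][CH:6]=[C:2]1C` is a six-membered carbon ring with the double bonds C4-C7 and C6-C2, which are joined through the single bond C2-C4. C1 and C8 are its two adjacent methylene carbons: C1 is bonded to C7, and C8 to C6. A propyl group stands on C4 and a methyl group on C2, while C7 and C6 each bear one hydrogen. Each substituted carbon lies two bonds from a methylene carbon: C4 from C1 through C7, and C2 from C8 through C6. The alkyne `[CH:3]#[CH:10]` is ethyne, in which C3 and C10 share a triple bond and each bears one hydrogen. New in `CCC[c:4]1[cH:7][cH:1][cH:8][cH:6][c:2]1C` is a benzene ring, in which C1 and C8 each bear one hydrogen. New in `[CH2:3]=[CH2:10]` is the C3-C10 double bond, with the former H1 on C3 and the former H8 on C10. Barriers from the separated molecules, in electronic energy, in the gas phase, on geometries optimised at B3LYP-D3(BJ)/def2-SVP. This step's barrier is 23.1 kcal/mol at B3LYP-D3(BJ)/def2-SVP and 34.3 kcal/mol at ωB97M-V/def2-TZVP: it moves by +11.2 kcal/mol. Computed alike, 46 steps of its class show a median move of +11.0 kcal/mol; between +10.8 kcal/mol and +11.4 kcal/mol fall eight of ten moves: this step lies inside that span. On a next step computed alike the B3LYP-D3(BJ)/def2-SVP barrier and the class's median together estimate the barrier that ωB97M-V/def2-TZVP would give, allowance 0.4 kcal/mol: in eight of ten cases or more a counted step stayed within the allowance. By themselves this step's two barriers differ by 11.2 kcal/mol; with the median added the sum reads 34.1 kcal/mol and misses by 0.2 kcal/mol: within the allowance. The 46 steps counted do not include this step.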